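The forecaster could see the structures, the bonds that change, the level and the medium; it could see no number of the calculation. Drawn with its labels, the step is `[H]/[N:2]=[C:6](\[NH2:9])[CH2:4][C:7](=O)C(N)=O>>[NH:2]=[C:6]=[CH2:4].NC(=O)[C:7](=O)[NH2:9]`. N2 and N9 both stand on C6, C4 links C6 to C7, and C7 carries the ketone oxygen and the amide group. C7-N9 forms, C4-C7 and C6-N9 break, and C4-C6 rises to a double bond. One molecule gives two: one fragment holds C4, C6 and N2, and the other holds C7 and N9.

How should such a step run? The forecaster pictured a fragmentation through a four-membered cycle of N9, C6, C4 and C7. The forecaster reasoned that N9 would swing from C6 onto C7. It expected poor orbital alignment in such a cycle, and it thought the cumulene at C6 a poor trade for the conjugated amidine. It expected the new amide at C7 to offset part of that cost. The forecaster concluded that these costs would set a single barrier.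

What should the stretched bonds look like? The forecaster pictured C4-C7 stretched beyond a normal single bond but still present. It expected C7-N9 to be still long. The forecaster reasoned that bond breaking and bond forming would be balanced, so the transition state should stand central.

How high is the step? Energies are given in electronic energy at M06-2X/def2-TZVP//B3LYP-D3(BJ)/def2-SVP in the gas phase, unless something else is named, and a barrier is counted from the minimum at the reactant end of the path. The calculation arrives at a barrier of 62.0 kcal/mol in electronic energy above the minimum at the reactant end of the path at M06-2X/def2-TZVP//B3LYP-D3(BJ)/def2-SVP in the gas phase. The blind forecast of 42.0 kcal/mol for the barrier in electronic energy above the minimum at the reactant end of the path at M06-2X/def2-TZVP//B3LYP-D3(BJ)/def2-SVP in the gas phase was 20.0 kcal/mol too low.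

How far apart do the atoms stand? The saddle point has C7-N9 at 1.48 Å at the transition state. The forecast of 1.75 Å for C7-N9 was 0.27 Å too long. For the carbon-carbon bond on its way out, the path runs from C4-C7 at 1.50 Å at the reactant end of the path to C4-C7 at 2.48 Å at the transition state. The forecast of 2.05 Å for C4-C7 was 0.43 Å too short. The bond that N9 leaves runs from C6-N9 at 1.38 Å at the reactant end of the path to C6-N9 at 1.68 Å at the transition state.

How far has each bond come, and where does the charge go? The bond orders are of Wiberg's kind, in the IAO basis and the charges are IAO charges, at B3LYP-D3(BJ)/def2-SVP. The migrating nitrogen carries -0.50 e on N9 at the reactant end of the path, then -0.31 e on N9 at the transition state. The calculation sets -0.32 e on C4 at the reactant end of the path beside -0.50 e on C4 at the transition state. Around the cycle stand a bond order of 0.88 for C7-N9, a bond order of 0.18 for C4-C7 and a bond order of 0.65 for C6-N9. The other two bonds on C6 show a bond order of 1.38 for C4-C6 and a bond order of 1.81 for C6-N2.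

Where, then, does the saddle point stand between the two ends? C7-N9 has made 69% of its change in bond order, and C4-C7 has made 82% of its change in bond order. C6-N9 has made 45% of its change in bond order. On average the three forming and breaking bonds stand at 65% of their change in bond order. Along the path C7-N9 changes before C6-N9, and along the path C6-N9 lags behind C4-C7. Along the path the bonds change in one stage. The blind forecast that the transition state would be central does not hold: the transition state is late.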